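In `O=[C:6]=[CH:8]Cl.COC(=O)[CH:9]=[O:3]>>COC(=O)[C@H:9]1[C@@H:8](Cl)[C:6](=O)[O:3]1` the new bonds to make are C8-C9 and C6-O3, while C8-C6 and C9-O3 each drops to a single bond. No bond breaks outright, and no atom leaves.

Look at what goes into the pot. One partner is chloroketene, `O=[C:6]=[CH:8]Cl`. Its central carbon, C6, holds an outer oxygen by one double bond and C8 by another, and C8 carries the chlorine and one hydrogen. The other partner is methyl glyoxylate, `COC(=O)[CH:9]=[O:3]`, an aldehyde. Its carbon, C9, is double bonded to O3 and carries one hydrogen and the methyl ester group. Each partner brings one double bond to the job: C8-C6 from the ketene, C9-O3 from the aldehyde.

Now join the ends. C8 ties to C9, C6 ties to O3, and a ring closes. The product, `COC(=O)[C@@H:9]1[O:3][C:6](=O)[C@@H:8]1Cl`, is a four-membered lactone, and going round the ring you meet C6, C8, C9 and O3. C6 keeps its outer oxygen as the lactone carbonyl and now has O3 as its second oxygen. C8 keeps the chlorine and its hydrogen, and C9 keeps the ester group and its hydrogen, so those two substituents end up on neighbouring ring carbons. The ester group itself takes no part in any bond change. Neither partner has a stereocentre, and the product has two, at C8 and C9. As drawn this is a plain addition: every atom of both partners ends up in the product, with no by-product to wash out.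

The question a chemist asks next is how high the barrier for this one step stands.

Each number in a solvent rests on single points at the gas-phase geometries, in electronic energy at B3LYP-D3(BJ)/def2-SVP, and is set against the gas phase; the barrier is counted from the complex of the two partners; up to 0.5 kcal/mol counts as about the same. The calculation gives the addition a barrier of 19.1 kcal/mol in the gas phase. In the conductor-like model acetonitrile lowers the barrier by 1.0 kcal/mol and toluene lowers it by 0.5 kcal/mol: the second counts as about the same as in the gas phase. In SMD acetonitrile lowers the barrier by 2.2 kcal/mol and toluene lowers it by 1.5 kcal/mol. Between the conductor-like model and SMD the barrier differs most for acetonitrile: by 1.2 kcal/mol, SMD's being the lower. The charges are IAO charges. The labelled atoms are C6 and C8 of the ketene and C9 and O3 of the aldehyde, and the bonds that change at them are C8-C9 and C6-O3, which form, and C8-C6 and C9-O3, each of which drops to a single bond. The labelled atoms bear about as much charge, whatever its sign, at the transition state as at the reactant end of the path. Take 100 steps computed alike whose labelled atoms bear about as much charge, signs aside, at the transition state: acetonitrile in the conductor-like model lowers the barrier in 51 of them, leaves it about the same in 33 and raises it in 16; this step is among the 51 with the lower barrier; in SMD acetonitrile lowers this step's barrier.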